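Take this structure: `Cc1cc[c:3]([CH3:7])[c:8](-[n:10]2[c:1]([CH3:2])cc(CNCc3ccccc3)[c:4]2[CH3:5])[cH:9]1`. A student asks, how much energy does the turn about N10-C8 take? Both energies and geometries stem from OrbMol v2, which is a neural network potential. To find the moving part, walk in from the benzyl end of the drawing. The benzene ring there carries a methylene group, which leads to an amine nitrogen. A further methylene group runs from that nitrogen to the pyrrole ring, at the carbon next to C4. Continue round the ring through C4 to N10, the pyrrole nitrogen, and step across to C8 of the methyl-bearing benzene ring. That single bond, N10-C8, is the axis of the motion. No bond forms or breaks: this is a biaryl-type turn through the plane. Next to the axis, C1 bears a methyl group, C4 bears a methyl group, C3 bears a methyl group and C9 bears a hydrogen. In the flat form C1 lines up with C9, and C4 with C3.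

A forecaster studied the drawing and the motion. The forecaster reasoned that the nitrogen lone pair was already committed to the pyrrole ring, leaving conjugation across the moving bond weak and bulk in control, with an almost perpendicular resting shape tilted a little by the uneven aryl ring and the side chain. The forecaster judged the methyl on C4 passing the methyl on C3 to be the severe contact, and the methyl on C1 passing H9 to be a smaller but real one. Such a set of ortho groups suggested a substantial barrier, as in a trimethylated biaryl, but the forecaster thought the pyrrole ring splayed its substituents outward and widened the gap. The forecaster also allowed the transition state to relieve strain by bending the central bond, pivoting the rings and opening angles. The aminomethyl arm seemed to push the methyl on C4 a little toward the aryl ring, while the remaining benzylamine portion and the remote ring methyl appeared to play little part. Weighing the methyl passage against the splay, the forecaster settled on a moderate barrier.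

Now turn to the calculation, beginning with the two rings. The angle between the two ring planes is about 85° at the start, 11° at the saddle point and about 90° at the end. The forecast of 85° for the twist at the start met the computed value. A second flat form, C1 beside C3, was left out. Stay with the path that was followed and read its geometry. At the transition state the dihedral angle C1-N10-C8-C3 comes to -177°. At the saddle point, where C1 meets C9, H2···H9 is down to 1.86 Å. Where C4 passes C3, the nearest approach is H5···H7 at 1.97 Å. Next, inspect the axis itself. N10-C8 moves from 1.43 Å through 1.44 Å at the transition state to 1.43 Å. The angle C1-N10-C8 moves from 125° through 122° in the transition structure to 125°. That leaves the energies. Barriers start from the starting form, as gas-phase electronic energy. The answer to the student's question is a barrier of 35.7 kcal/mol. The path was followed from a single initial conformer. The end lies 2.7 kcal/mol above the start, which gives a barrier of 33.0 kcal/mol for the way back. The potential approximates ωB97M-V/def2-TZVPD. Finally, set the forecast beside the calculated climb. On the barrier the forecaster named 16.0 kcal/mol, which is 19.7 kcal/mol too low.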